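A: On seeing `N1[C@@H]([CH2:8][CH:3]=[O:6])[C@H]1[CH3:4]` and `N1[C@@H](/[CH:8]=[CH:3]\[OH:6])[C@H]1[CH3:4]`, the forecaster thought of a double hydrogen transfer in which no bond between heavy atoms is made or broken. The forecaster pictured the methyl carbon as a relay for the change of the aldehyde side chain into an enol.

B: What do the drawn structures themselves say?

A: C4-H4 breaks and O6-H4 forms. C8-H8 breaks and C4-H8 forms. The methyl carbon C4 gives one hydrogen away and takes another in. The reacting atoms make a ring of six atoms.

B: How did the forecaster come to a height for the barrier?

A: The forecaster reasoned that two carbon-hydrogen bonds break in one event and that neither is activated in a useful way. It reasoned that the carbonyl group next to C8 would not help a transfer of hydrogen to another saturated carbon. The new bond from oxygen to hydrogen was expected to repay only part of what the methyl group gives up. The forecaster concluded that the barrier would stand above that of any single proton shift.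

B: And the look of the transition state?

A: The forecaster judged the enol to be less stable than the aldehyde. It inferred that the transition state should be late. For the two bonds at C4, the forecaster expected the arriving hydrogen to sit at a moderately stretched distance. It expected the leaving hydrogen to be a little closer to C4 than the arriving one.

B: Then the calculation. Whose numbers are these?

A: That comes before anything else.

Bond orders (Wiberg, IAO basis) and IAO charges are ours, at B3LYP-D3(BJ)/def2-SVP on the geometries of the data set of Grambow, Pattanaik and Green, as is any energy named at that level. The saddle point and the energies at ωB97X-D3/def2-TZVP are that set's own: electronic energies with zero-point energy in the gas phase, each side as the set optimised it. The set checked that the motion of the imaginary mode fits the bonds that change, and it reports no path followed down from the saddle point.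

B: Where do the four hydrogen contacts stand at the saddle point?

A: The calculation gives lengths of 1.43 Å for C4-H8 and 1.26 Å for O6-H4 and 1.45 Å for C8-H8 and 1.38 Å for C4-H4 at the transition state. For reference, it gives a C4-H4 distance of 1.09 Å in the reactant and a C4-H8 distance of 1.09 Å in the product.

B: And the bond orders?

A: On the two forming bonds: the bond order of C4-H8 at the transition state, 0.40, and that of O6-H4, 0.41, are about the same. On the two breaking bonds: the bond order of C8-H8 at the transition state, 0.39, and that of C4-H4, 0.42, are about the same. The carbon skeleton of the side chain takes part too, and the calculation gives C8-C3 with a bond order of 1.39 at the transition state and C3-O6 with a bond order of 1.41.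

B: How far has the whole set of bonds come?

A: On the shares of change: the four forming and breaking bonds have made 51% of their change in bond order on average. The motion at the saddle point has a single imaginary frequency of 2080i cm-1.

B: Now the energies.

A: The calculation gives a barrier above the reactant that comes to 72.3 kcal/mol. For the two sides it gives a reaction energy that comes to 9.9 kcal/mol. For the way back it gives a 62.4 kcal/mol reverse barrier above the product.

B: Item by item, then. The barrier?

A: On the barrier: the blind forecast of 68.0 kcal/mol for the barrier came out 4.3 kcal/mol too low.

B: The position of the transition state?

A: On its position: the blind forecast that the transition state would be late does not hold: this is a central transition state.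

B: The two distances at C4?

A: On the arriving hydrogen: the blind forecast of 1.42 Å for C4-H8 at the transition state came out 0.01 Å too short, which counts as a hit. On the leaving hydrogen: the forecast of 1.38 Å for C4-H4 came out exactly right, which counts as a hit.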